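Look at what sits on the three nitrogens in this step: `O[N:8](/[N:9]=[N:6]\[H])[CH3:2]>>[CH4:2].O[N:8]=[N+:9]=[N-:6]`. Start at the left end of the reactant. N8 carries two groups, a methyl group, whose carbon is C2, and a hydroxy group. N8 is also joined by a single bond to N9, and N9 is joined by a double bond to N6. N6 carries one hydrogen, H6. So you have a chain of three nitrogens, with the methyl carbon on one end and the hydrogen on the other.

Now look at the right side. What has become of those two ends? You find methane, made of C2 and H6, and the chain of three nitrogens with the hydroxy group still on N8. Read the bonds off the drawing: C2-H6 forms, N6-H6 breaks, C2-N8 breaks, and N8-N9 rises to a double bond. Count the atoms involved: C2, H6, N6, N9 and N8. At the saddle point, these reacting atoms form a ring of five atoms.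

The saddle point and the minima on both sides were optimised at B3LYP-D3(BJ)/def2-SVP, in the gas phase. Every other level here is a single point on those geometries. How high is the barrier, then, and how far does that number differ from level to level? One convention comes ahead of any number: unless something else is named, an energy here is an electronic energy at B3LYP-D3(BJ)/def2-SVP in the gas phase, and a barrier is counted from the minimum at the reactant end of the path.

Begin with the level that found the geometries, where the calculation arrives at a barrier in electronic energy above the minimum at the reactant end of the path at B3LYP-D3(BJ)/def2-SVP in the gas phase that comes to 54.1 kcal/mol. The first single point brings a barrier in electronic energy above the minimum at the reactant end of the path at B3LYP/def2-SVP//B3LYP-D3(BJ)/def2-SVP in the gas phase that comes to 54.2 kcal/mol. What happens with another functional and another basis set? That single point yields a barrier in electronic energy above the minimum at the reactant end of the path at M06-2X/def2-TZVP//B3LYP-D3(BJ)/def2-SVP in the gas phase that comes to 64.2 kcal/mol. The final one, on that basis set again, delivers a barrier in electronic energy above the minimum at the reactant end of the path at ωB97M-V/def2-TZVP//B3LYP-D3(BJ)/def2-SVP in the gas phase that comes to 62.3 kcal/mol.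

What separates the two ends of the path? Take the levels in the same order. You begin with a reaction energy in electronic energy between the minima at the two ends of the path at B3LYP-D3(BJ)/def2-SVP in the gas phase that comes to 0.9 kcal/mol. Next stands a reaction energy in electronic energy between the minima at the two ends of the path at B3LYP/def2-SVP//B3LYP-D3(BJ)/def2-SVP in the gas phase that comes to -0.4 kcal/mol. After that you have a reaction energy in electronic energy between the minima at the two ends of the path at M06-2X/def2-TZVP//B3LYP-D3(BJ)/def2-SVP in the gas phase that comes to 4.0 kcal/mol, and then a reaction energy in electronic energy between the minima at the two ends of the path at ωB97M-V/def2-TZVP//B3LYP-D3(BJ)/def2-SVP in the gas phase that comes to 4.3 kcal/mol.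

Now return to the barrier and set each level against the geometry's own. How large is each shift? Take the dispersion term in the calculation: at B3LYP-D3(BJ)/def2-SVP, in electronic energy, the D3(BJ) dispersion term moves the barrier, counted from the minimum at the reactant end of the path, by 0.1 kcal/mol, which counts as about the same. Then, going from B3LYP-D3(BJ)/def2-SVP to M06-2X/def2-TZVP//B3LYP-D3(BJ)/def2-SVP, in electronic energy in the gas phase, raises the barrier, counted from the minimum at the reactant end of the path, by 10.1 kcal/mol. Finally, going from B3LYP-D3(BJ)/def2-SVP to ωB97M-V/def2-TZVP//B3LYP-D3(BJ)/def2-SVP, in electronic energy in the gas phase, raises the barrier, counted from the minimum at the reactant end of the path, by 8.2 kcal/mol.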